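Which bonds have to be made and broken in `COC(=O)C[N+:1](=[CH2:8])[O-:5].O=C1OC[CH:2]=[CH:9]1>>COC(=O)C[N:1]1[CH2:8][C@H:9]2C(=O)OC[C@H:2]2[O:5]1`?

The step drawn here, read from left to right, is a 1,3-dipolar cycloaddition of a nitrone to an alkene.

Two bonds form: C8-C9 and O5-C2. No bond breaks. C8-N1 drops to a single bond, and C9-C2 drops to a single bond.

What does the first molecule bring to these bonds? The nitrone `COC(=O)C[N+:1](=[CH2:8])[O-:5]` has N1 at the centre of its reacting unit. N1 is double-bonded to the methylene carbon C8 and single-bonded to O5, with the positive formal charge on N1 and the negative one on O5. The third substituent on N1 is a methylene group carrying a methyl ester.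

And the second molecule? The alkene `O=C1OC[CH:2]=[CH:9]1` is a five-membered lactone ring, drawn with its double bond between C2 and C9. C9 bears one hydrogen and is bonded to the lactone carbonyl carbon. C2 bears one hydrogen and is bonded to the ring methylene group, whose other neighbour is the ring oxygen.

Which end of the nitrone meets which end of the alkene? As drawn, the methylene end C8 meets C9, the carbon next to the carbonyl group, and O5 meets C2, the carbon next to the ring methylene group.

What is new in the product `COC(=O)C[N:1]1[CH2:8][C@H:9]2C(=O)OC[C@H:2]2[O:5]1`? It has a new five-membered ring of N1, C8, C9, C2 and O5, fused to the lactone along C9-C2. N1 and O5 carry no formal charge now, and C9 and C2 are stereocentres, each with one hydrogen.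

On geometries from B3LYP-D3(BJ)/def2-SVP throughout: electronic energies in the gas phase, with barriers from the complex of the two partners. The transition state computed for this step is the endo one. Counted from the separated molecules this step's barrier at B3LYP-D3(BJ)/def2-SVP is 0.0 kcal/mol: the two first bind to a complex 13.2 kcal/mol below them, and it is from that complex that the climb to the saddle point starts; so the barriers here count from it. The depth of the complex is no sharp number here: in a double-zeta basis close partners borrow each other's basis functions, and that lowers both the complex and the transition state by a few kcal/mol against the separated molecules.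

From B3LYP-D3(BJ)/def2-SVP to ωB97M-V/def2-TZVP this step's barrier goes from 13.2 kcal/mol to 16.5 kcal/mol: by +3.3 kcal/mol. Among the 386 steps of its class computed alike the median move is +2.8 kcal/mol; between +1.4 kcal/mol and +4.1 kcal/mol lie eight of ten: this step lies inside that span. The barrier at B3LYP-D3(BJ)/def2-SVP with the class's median added came within 1.4 kcal/mol of the barrier at ωB97M-V/def2-TZVP in eight of ten or more of these steps: allow for as much on a next step of the class. This step's own sum, 16.0 kcal/mol, misses its barrier at ωB97M-V/def2-TZVP by 0.5 kcal/mol: within the allowance; with nothing added the two barriers lie 3.3 kcal/mol apart; this step is one of the 386 steps counted.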